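You asked which bonds change when this cobalt hydride reacts with its alkene. Here is the step: `[CoH:5]<-1(<-[CH2:4]=[CH:3]1[C@H]1CC(c2c(ccc(c2)F)N1C(=O)OC)=O)(<-[C-]#[O+])(<-[C-]#[O+])<-[C-:2]#[O+]>>[Co:5](<-[C-]#[O+])(<-[C-:2]#[O+])([CH2:4][CH2:3][C@@H]1N(C(OC)=O)c2ccc(cc2C(=O)C1)F)<-[C-]#[O+]`

C3-H5 forms, and Co5-H5 and Co5-C3 pass into an agostic contact. The step is an insertion of an alkene into a cobalt-hydrogen bond that gives the linear alkyl. Arrows mark ligand atoms that lend electrons to the metal, and neighbouring carbons with arrows are held side-on as one unit. The ligands on Co5 at the start include three carbon monoxide ligands. Co5 also holds the hydride H5 and the side-on alkene C3-C4, and C3 carries a fluorinated benzene fused to a nitrogen ring with a ketone and a methyl carbamate. The source of both geometries and energies is OrbMol v2, which is a neural network potential; OrbMol v2 aims to copy ωB97M-V/def2-TZVPD, and a small network taught at that level on like steps corrected geometries and energies alike. The complex was computed as a singlet throughout.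

The forecaster had the structures, the type of step, the method and a remark on the start, and no number. The forecaster judged the metal saturated at the start, and it reasoned that insertion left an alkyl and an open site. It reasoned that the strongly back-accepting carbonyls, especially the one at C2, made the hydride mobile and kept the metal's hold on the alkene modest, which favoured a low intrinsic barrier. It expected the alkene to turn first at a cost in back-donation, and it judged that the ring group on C3 added crowding as H5 moved toward that carbon, which lifted the barrier to a moderate value. It reasoned that a metal-hydrogen bond and the alkene pi bond were traded for a carbon-hydrogen bond and a metal-carbon bond, while the metal lost its saturation. It expected the new hydrogen on C3 to lean back toward the metal, or the carbamate oxygen or ring to fold toward the vacant site, and it judged the step mildly downhill on that account. The forecaster pictured an early, compact saddle, with H5 still bonded to the metal as it slid, Co5-H5 stretched only slightly and C3-H5 still long.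

What did the calculation find? Energies are gas-phase electronic energy, counted from the starting form. The path crosses a saddle point 9.1 kcal/mol above the start. The path began from a single initial conformer. On the barrier the forecaster offered 11.0 kcal/mol, which is 1.9 kcal/mol too high. Zero-point energy is missing from the electronic energies, and a hydrogen moves in this step. Counted from the start, the final form is 2.1 kcal/mol higher, which leaves 7.0 kcal/mol for the reverse step. The forecast of -4.0 kcal/mol for end minus start turned out 6.1 kcal/mol too low. At the end H5 and C3 are held by Co5 in an agostic contact, which the drawing does not show.

How far has the hydrogen travelled at the top? In the reactant form Co5-H5 is 1.47 Å, at the saddle point 1.49 Å, in the product form 1.74 Å. On Co5-H5 at the saddle point the forecaster offered 1.54 Å, which is 0.05 Å too long. At the saddle point C3-H5 is 1.65 Å, in the product form 1.17 Å. For C3-H5 in the transition state the forecast was 1.70 Å, 0.05 Å too long. The angle Co5-H5-C3 is 84° in the transition state, and the angle C4-Co5-H5 measures 86° at the saddle point.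

What about the alkene carbons? At the transition state Co5-C3 is 2.11 Å; it is 2.08 Å in the reactant form and 2.22 Å in the product form. Co5-C4 runs from 2.06 Å at the saddle to 1.97 Å in the product form. C3-C4 moves from 1.39 Å in the reactant form to 1.40 Å in the transition state and to 1.50 Å in the product form. At the start the alkene lies across the line from Co5 to H5, and at the transition state it is still partly turned.

And the carbonyl at C2? In the reactant form Co5-C2 is 1.85 Å, at the transition state 1.79 Å, in the product form 1.79 Å. On Co5, C2 starts opposite H5, and at the end it stands beside H5.

Two limits remain on this picture. Forms with the ligands rearranged were not computed, and no other reactive group of the molecule was examined.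

Which carbon ends on cobalt was set by the drawing and not found by the calculation.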